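What has to be made and broken can be read off the labelled atoms of the drawn reaction: `O=[C:8]=[CH:2]Cl.COc1ccccc1[CH:3]=[O:6]>>COc1ccccc1[C@@H:3]1[C@@H:2](Cl)[C:8](=O)[O:6]1`. The step drawn here, read from left to right, is a [2+2] cycloaddition of a ketene with a carbonyl compound to a beta-lactone. Two bonds form: C2-C3 joins the two molecules carbon to carbon, and C8-O6 joins them carbon to oxygen. C2-C8 drops to a single bond, and C3-O6 drops to a single bond. No two atoms that are joined on the left come apart on the right. On the left stands chloroketene, `O=[C:8]=[CH:2]Cl`: C8 carries a double bond to its own oxygen and another to C2, and C2 bears a chlorine and a hydrogen. Beside it stands the aldehyde, `COc1ccccc1[CH:3]=[O:6]`: C3 is the aldehyde carbon, double-bonded to O6 and bearing a hydrogen and the benzene ring, and the ring position next to C3's point of attachment carries a methoxy group. On the right stands one molecule, the beta-lactone `COc1ccccc1[C@H:3]1[O:6][C:8](=O)[C@@H:2]1Cl`, with a four-membered ring of three carbons and one oxygen. In it C8 is the carbonyl carbon of the lactone; C2 and C3 each bear a hydrogen, with the chlorine on C2 and the methoxyphenyl group on C3, and both are drawn as stereocentres. One set of geometries, optimised at B3LYP-D3(BJ)/def2-SVP, serves both levels; the comparison is of electronic energies in the gas phase; each reaction energy is taken between the separate, relaxed molecules of the two sides. From B3LYP/def2-SVP to B3LYP-D3(BJ)/def2-SVP this step's reaction energy goes from -29.1 kcal/mol to -35.0 kcal/mol: the reaction energy shifts by -5.9 kcal/mol. Among the 383 steps counted for this class, the median shift is -5.6 kcal/mol, with eight of ten between -7.2 kcal/mol and -4.3 kcal/mol; among those counted, this step lies inside that span. With a further step of this class in hand, the estimate of the reaction energy at B3LYP-D3(BJ)/def2-SVP is the value at B3LYP/def2-SVP less 5.6 kcal/mol; the margin is 1.6 kcal/mol, as far as that span reaches from the median; the margin is on the shift between the two levels alone, not on how accurate either level is. For this step the rule yields -29.1 kcal/mol less 5.6 kcal/mol, that is -34.7 kcal/mol; the value computed at B3LYP-D3(BJ)/def2-SVP is -35.0 kcal/mol, 0.3 kcal/mol away, inside the margin.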